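`C[CH2:9][OH:6].C[C:7](C)=[N:4]c1cc(F)cc(F)c1`

I start with what is drawn. C9 carries a methyl group, the hydroxyl oxygen O6 and H9. O6 carries H6. C7 carries two methyl groups and a double bond to N4. N4 carries a phenyl ring with two fluorines on it. I write the step out: `C[CH2:9][OH:6].C[C:7](C)=[N:4]c1cc(F)cc(F)c1>>C[CH:9]=[O:6].C[CH:7](C)[NH:4]c1cc(F)cc(F)c1`. As drawn, from left to right, this step is an uncatalysed transfer of two hydrogens from an alcohol to an imine. Now I commit to the bonds. H9-C9 breaks and H9-C7 forms. O6-H6 breaks and H6-N4 forms. C9-O6 rises to a double bond. C7-N4 drops to a single bond.

What would one expect from these structures? The forecaster reasoned that taking two hydrogens off the alcohol would cost energy. It reasoned that adding two hydrogens across the imine double bond would pay back somewhat more. The forecaster concluded that the net would be mildly exothermic. The forecaster judged that moving a hydride and a proton with no metal or acid would be hard. It reasoned that the basic nitrogen would take the proton willingly. It still expected a hard climb.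

Before any energy, I fix one convention: unless the sentence names something else, read every energy as electronic energy at ωB97M-V/def2-TZVP on geometries from B3LYP-D3(BJ)/def2-SVP in the gas phase and every barrier as measured from the separated molecules. For the climb, the calculation gives a barrier of 29.6 kcal/mol in electronic energy above the separated molecules at ωB97M-V/def2-TZVP//B3LYP-D3(BJ)/def2-SVP in the gas phase. The blind forecast of 40.0 kcal/mol for the barrier in electronic energy above the separated molecules at ωB97M-V/def2-TZVP//B3LYP-D3(BJ)/def2-SVP in the gas phase lies 10.4 kcal/mol over the calculated value.

From where do I count? The complex of the two partners is the other zero. From that minimum I get a barrier of 36.7 kcal/mol in electronic energy above the complex of the two partners at ωB97M-V/def2-TZVP//B3LYP-D3(BJ)/def2-SVP in the gas phase. I check the gap between the two zeros on the geometries' own level. Counted from the complex of the two partners the barrier in electronic energy at B3LYP-D3(BJ)/def2-SVP in the gas phase is 12.1 kcal/mol higher than counted from the separated molecules. The depth of the complex is no sharp number here: in a double-zeta basis close partners borrow each other's basis functions, and that lowers both the complex and the transition state by a few kcal/mol against the separated molecules.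

Next I keep the geometries and change the method. On the geometries optimised at B3LYP-D3(BJ)/def2-SVP, the saddle point's and those of the minima on both sides, the barrier in electronic energy above the separated molecules in the gas phase comes to 17.9 kcal/mol at B3LYP-D3(BJ)/def2-SVP, 20.1 kcal/mol at B3LYP-D3(BJ)/6-31G(d), 16.8 kcal/mol at PBE0-D3(BJ)/def2-SVP, 27.7 kcal/mol at ωB97X-D/def2-TZVP and 29.6 kcal/mol at ωB97M-V/def2-TZVP. I take the shifts one at a time, first a change of basis alone. In electronic energy in the gas phase, the change from B3LYP-D3(BJ)/def2-SVP to B3LYP-D3(BJ)/6-31G(d)//B3LYP-D3(BJ)/def2-SVP raises the barrier, counted from the separated molecules, by 2.2 kcal/mol. Now a change of functional alone. In electronic energy in the gas phase, the change from B3LYP-D3(BJ)/def2-SVP to PBE0-D3(BJ)/def2-SVP//B3LYP-D3(BJ)/def2-SVP lowers the barrier, counted from the separated molecules, by 1.1 kcal/mol. Then functional and basis change in one move. In electronic energy in the gas phase, the change from B3LYP-D3(BJ)/def2-SVP to ωB97X-D/def2-TZVP//B3LYP-D3(BJ)/def2-SVP raises the barrier, counted from the separated molecules, by 9.8 kcal/mol.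

Last, I surround the molecules with a continuum. At B3LYP-D3(BJ)/def2-SVP, in electronic energy, a conductor-like polarizable continuum model of toluene in place of the gas phase raises the barrier, counted from the separated molecules, by 1.1 kcal/mol. A second model of that solvent comes next. At B3LYP-D3(BJ)/def2-SVP, in electronic energy, the SMD (solvation model based on density) continuum model of toluene in place of the gas phase raises the barrier, counted from the separated molecules, by 1.3 kcal/mol. I move to the other solvent with the same two models. At B3LYP-D3(BJ)/def2-SVP, in electronic energy, a conductor-like polarizable continuum model of acetonitrile in place of the gas phase raises the barrier, counted from the separated molecules, by 1.7 kcal/mol. The second model again. At B3LYP-D3(BJ)/def2-SVP, in electronic energy, the SMD (solvation model based on density) continuum model of acetonitrile in place of the gas phase raises the barrier, counted from the separated molecules, by 1.8 kcal/mol.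

Where does the step lead? The path has a reaction energy of -7.1 kcal/mol in electronic energy between the minima at the two ends of the path at B3LYP-D3(BJ)/def2-SVP in the gas phase. I also note a reaction energy of -6.6 kcal/mol in electronic energy between the minima at the two ends of the path at ωB97M-V/def2-TZVP//B3LYP-D3(BJ)/def2-SVP in the gas phase. The two sides have a reaction energy of -6.5 kcal/mol in electronic energy between the separate, relaxed molecules of the two sides at ωB97M-V/def2-TZVP//B3LYP-D3(BJ)/def2-SVP in the gas phase. The blind forecast of -4.0 kcal/mol for the reaction energy in electronic energy between the separate, relaxed molecules of the two sides at ωB97M-V/def2-TZVP//B3LYP-D3(BJ)/def2-SVP in the gas phase lies 2.5 kcal/mol over the calculated value.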